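Look at what sits on the reacting atoms in `Br[C:7]#[N+:6][O-:3].COC[C:4](C(F)F)=[O:1]>>COC[C@@:4]1(C(F)F)[O:3][N:6]=[C:7](Br)[O:1]1`: C7 carries a bromine, and C4 carries a difluoromethyl group and a methoxymethyl group. The step drawn here, read from left to right, is a 1,3-dipolar cycloaddition of a nitrile oxide to a carbonyl group. What are the two molecules? In `[O-:3][N+:6]#[C:7]Br` you have C7 triply bonded to N6, which bears the positive charge, and N6 joined to O3, which bears the negative charge. `COC[C:4](=[O:1])C(F)F` is a ketone, with its carbonyl group made of C4 and O1. Which bonds must change? Each end of the chain C7, N6, O3 meets one end of the carbonyl group: C7-O1 forms and O3-C4 forms. In the same step C7-N6 drops to a double bond and O1-C4 drops to a single bond. What do you have in the product, `COC[C@@:4]1(C(F)F)[O:3][N:6]=[C:7](Br)[O:1]1`? A new five-membered ring of C4, O3, N6, C7 and O1, with both formal charges gone. C7 now bears bromine and two ring neighbours, and C4 is a stereocentre bearing O1, O3 and its two carbon groups. The geometries come from B3LYP-D3(BJ)/def2-SVP; the barriers, electronic energies in the gas phase, count from the separated molecules. This step's barrier reads 6.2 kcal/mol at B3LYP-D3(BJ)/def2-SVP and 8.6 kcal/mol at ωB97M-V/def2-TZVP, a move by +2.4 kcal/mol. Its class, 69 steps computed alike, has a median of +2.2 kcal/mol for that change, with eight of ten from +1.5 kcal/mol to +3.0 kcal/mol: this step lies inside that span. What carries over to a next step computed alike is the barrier at B3LYP-D3(BJ)/def2-SVP plus the class's median, with an allowance of 0.8 kcal/mol, as an estimate of the barrier at ωB97M-V/def2-TZVP: the sum lay that near in eight of ten or more of the steps counted. Taken as it is, this step's barrier at B3LYP-D3(BJ)/def2-SVP misses the one at ωB97M-V/def2-TZVP by 2.4 kcal/mol; the sum with the median, 8.4 kcal/mol, is 0.2 kcal/mol off, within the allowance. This step is itself among the 69 steps counted.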